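`C=CC[N+:7](=[CH2:2])[O-:5].c1ccc([C:9]#[CH:3])nc1`

Take the two bonds that have to be made, C2-C3 and O5-C9, in this reaction: `C=CC[N+:7](=[CH2:2])[O-:5].c1ccc([C:9]#[CH:3])nc1>>C=CC[N:7]1[CH2:2][CH:3]=[C:9](c2ccccn2)[O:5]1`. As drawn, from left to right, this step is a 1,3-dipolar cycloaddition of a nitrone to an alkyne. What are you looking at on each side of the plus sign? The nitrone `C=CC[N+:7](=[CH2:2])[O-:5]` holds a chain of three atoms: C2, N7 and O5. C2 is a methylene carbon, joined to N7 by a double bond. N7 carries the formal positive charge and an allyl group, and O5, joined to N7 by a single bond, carries the formal negative charge. The double bond of the allyl group carries no label and stands the same on both sides of the arrow. The alkyne `[CH:3]#[C:9]c1ccccn1` brings two labelled atoms, C3 and C9, joined by a triple bond. C3 is the terminal carbon and bears one hydrogen. C9 bears a pyridine ring, attached through the ring carbon next to the ring nitrogen. Which end of the alkyne meets which end of the nitrone? As drawn, the methylene carbon C2 bonds to the terminal carbon C3, and O5 bonds to C9, the carbon with the pyridine ring. Which bonds give up order? C2-N7 drops to a single bond, and C3-C9 drops to a double bond. At the saddle point the reacting atoms C2, C3, C9, O5 and N7 form a ring of five atoms. What is new in the product? A five-membered ring closes through the two new bonds, and both formal charges are gone: N7 is now a neutral ring nitrogen bearing the allyl group, and C9 bears the pyridine ring and O5. On geometries from B3LYP-D3(BJ)/def2-SVP throughout: electronic energies in the gas phase, with barriers from the separated molecules. Between B3LYP/def2-SVP and B3LYP-D3(BJ)/def2-SVP this step's barrier moves by -7.7 kcal/mol: from 11.3 kcal/mol to 3.6 kcal/mol. Among the 194 steps of its class computed alike the median move is -7.7 kcal/mol; between -9.1 kcal/mol and -6.1 kcal/mol lie eight of ten: this step lies inside that span. What to allow for on a next step of this class computed alike: 1.6 kcal/mol around the barrier at B3LYP/def2-SVP with the class's median added, as in eight of ten or more of these steps. Held against this step: the sum, 3.6 kcal/mol, lies 0.0 kcal/mol from the barrier at B3LYP-D3(BJ)/def2-SVP, 3.6 kcal/mol: inside the allowance. This step's barrier is better taken from ωB97M-V/def2-TZVP, which on the same geometries gives 10.8 kcal/mol.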